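`c1n[cH:6][n:2][n:4][cH:9]1.CS[C:5]#[CH:1]`

Student: What is drawn in this step, atom by atom, and how do I carry its numbers over to a further step?

Tutor: Start with the groups at the reacting atoms: on the alkyne, a methylthio group sits on C5 and a hydrogen on C1, and on the triazine, C6 and C9 each carry a hydrogen: `c1n[cH:6][n:2][n:4][cH:9]1.CS[C:5]#[CH:1]>>CS[c:5]1[cH:6]nc[cH:9][cH:1]1.[N:4]#[N:2]`. As drawn, from left to right, this step is a Diels-Alder reaction of a triazine or pyridazine with an alkyne in which dinitrogen leaves in the same kinetic step. From the saddle point the path followed at this level leads down to the aromatic ring and dinitrogen and passes the bicyclic adduct's geometry without stopping at a minimum.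

The left side holds two molecules. One is the triazine, a six-membered ring with three nitrogens, among them the adjacent pair N2 and N4. The other is the alkyne, a methyl sulfide whose sulfur is bonded to C5 of the terminal triple bond C1-C5. The right side also holds two molecules: a pyridine bearing the methylthio group at C5, and dinitrogen. Two bonds form, C9-C1 and C6-C5, and they tie the alkyne's carbons into the new ring. Two bonds break, C9-N4 and N2-C6, and they release N2 and N4 from the triazine. These two nitrogens, singly joined in the drawn ring, make up the triple bond of dinitrogen. C1-C5, triple in the alkyne, is an aromatic ring bond in the pyridine. C5, with its sulfur, bonds to C6, the carbon beside the third ring nitrogen, while C1, with its hydrogen, bonds to C9.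

The level is B3LYP-D3(BJ)/def2-SVP in the gas phase, for geometries and harmonic frequencies too; the two reaction energies told here are taken between the separate, relaxed molecules of the two sides, as the product side's energy less the reactant side's; the class is one in which two molecules become two others. This step's reaction energy is -100.1 kcal/mol in electronic energy and -99.1 kcal/mol with zero-point energy: a correction of +1.0 kcal/mol. Zero-point energy is what vibrations hold even at absolute zero: the correction is the product side's zero-point energy less the reactant side's. For the 2,071 computed steps of whatever class in which two molecules become two others, the largest with 23 non-hydrogen atoms, the corrections centre on a median of +1.2 kcal/mol, with four in five between -0.2 kcal/mol and +1.8 kcal/mol; so a step of no known class is estimated by its electronic reaction energy plus 1.2 kcal/mol, with 1.4 kcal/mol as the margin. A step run backwards has the opposite correction, though, so that estimate holds only for steps like those counted. The 156 steps counted for this class have their median correction at +1.0 kcal/mol, and four in five of the corrections lie between +0.6 kcal/mol and +1.4 kcal/mol; this step lies inside that range. The class's rule gives a further step's reaction energy with zero-point energy as its electronic reaction energy plus 1.0 kcal/mol, give or take 0.4 kcal/mol, that range's farthest reach from its median; the margins told here describe the correction's spread, not the reaction energy's accuracy. This step by the coarser rule: -98.9 kcal/mol, against -99.1 kcal/mol from the calculation, a gap of 0.2 kcal/mol, inside that rule's margin of 1.4 kcal/mol. With the class's median, -100.1 kcal/mol plus 1.0 kcal/mol, the estimate for this step, -99.1 kcal/mol, meets the computed value to the tenth; the nearer estimate is the class's.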